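How far have the two moving hydrogens travelled at the transition state of this step, and how high is the barrier they have to pass?

The reaction as drawn is `C[C:10]1=[CH:4][CH2:8][CH2:13][CH:1]=[C:2]1F.Cl[C:9]#[CH:5]>>C[c:10]1[cH:4][cH:8][cH:13][cH:1][c:2]1F.Cl[CH:9]=[CH2:5]`. The step drawn here, read from left to right, is a transfer of two hydrogens from a cyclohexadiene to an alkyne, drawn as one step. Partner A is `C[C:10]1=[CH:4][CH2:8][CH2:13][CH:1]=[C:2]1F`, which bears C1, C2, C4, H13, C8, C10, H8 and C13, and partner B is `[CH:5]#[C:9]Cl`, which bears C5 and C9.

The ring of partner A has six carbons. C8 and C13 are neighbours, and each carries two hydrogens; H8 sits on C8 and H13 on C13. C4 and C1, next to them, stand in the ring double bonds to C10 and C2. C10 bears the methyl group and C2 the fluorine, and neither group stands on an atom that gives up a hydrogen. In partner B, a triple bond joins C5 to C9, which bears the chlorine. Two bonds must break, H8-C8 and C13-H13, and two must form, H8-C5 and H13-C9. The ring ends as the benzene ring of `Cc1ccccc1F`, and C5-C9 ends as the double bond of `C=CCl`.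

Does an intermediate interrupt this passage? The path runs in one stage. How long are the four bonds at the saddle point? The ring starts with H8-C8 measuring 1.10 Å at the reactant end of the path and C13-H13 measuring 1.11 Å. The optimised saddle point has lengths of 1.57 Å for H8-C5 and 1.51 Å for H13-C9 and 1.23 Å for H8-C8 and 1.24 Å for C13-H13 at the transition state.

The charges are IAO charges and the bond orders are of Wiberg's kind, in the IAO basis, at B3LYP-D3(BJ)/def2-SVP. On that scale, the bond order of H8-C5 at the transition state, 0.27, and that of H13-C9, 0.29, are about the same, and the bond order of H8-C8 at the transition state, 0.64, and that of C13-H13, 0.63, are about the same. And the carbon frameworks? The ring shows C8-C13 with a bond order of 1.09 at the transition state, and partner B shows C5-C9 with a bond order of 2.40. Where does this point lie between reactant and product? On average the four forming and breaking bonds stand at 31% of their change in bond order, and this is an early transition state. Do the bonds move in pairs? Along the path H13-C9 and H8-C5 change together, and along the path C13-H13 and H8-C8 change together.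

Which partner gives electrons? In the calculation, partner A has given up 0.15 e of charge at the transition state, and partner B has taken up 0.15 e of charge at the transition state.

The energies come next. Unless something else is named, an energy here is an electronic energy at PBE0-D3(BJ)/def2-TZVP on geometries from B3LYP-D3(BJ)/def2-SVP in the gas phase and a barrier is counted from the separated molecules. How high is the climb? The step has to pass a 22.6 kcal/mol barrier at PBE0-D3(BJ)/def2-TZVP//B3LYP-D3(BJ)/def2-SVP in the gas phase, in electronic energy, above the separated molecules. Where does it end? The two sides differ by a reaction energy of -59.8 kcal/mol at PBE0-D3(BJ)/def2-TZVP//B3LYP-D3(BJ)/def2-SVP in the gas phase, in electronic energy, between the separate, relaxed molecules of the two sides. With the geometries unchanged, a better level, ωB97M-V/def2-TZVP, gives this step a barrier of 32.8 kcal/mol.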